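In `CCCC[S:5]C.COC[CH2:8][Br:4]>>CCCC[S@+:5](C)[CH2:8]COC.[Br-:4]`, the sulfur S5 carries a butyl chain and a methyl group and has no formal charge as drawn. The carbon C8 is a methylene group that bears the bromine Br4 and is joined to a second methylene group, which bears a methoxy group. The step drawn here, read from left to right, is a bimolecular alkylation of a sulfide by an alkyl halide to a sulfonium salt. The bond S5-C8 forms and the bond C8-Br4 breaks in the same step; the sulfur ends with three carbon neighbours and a formal positive charge, and the bromine leaves as an anion.

The height of the saddle point between these two sides can be quoted in several ways. Which kind of energy is meant? From which zero does the count start? How far does each choice move the number?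

One convention serves as the starting point: unless something else is named, an energy here is an electronic energy at ωB97M-V/def2-TZVP on geometries from B3LYP-D3(BJ)/ma-def2-SVP (with p functions on hydrogen) in a conductor-like polarizable continuum model of acetonitrile, and a barrier is counted from the separated molecules; the geometries were optimised in that medium too. For the bare electronic energy, the calculation finds an 18.4 kcal/mol barrier in electronic energy above the separated molecules at ωB97M-V/def2-TZVP//B3LYP-D3(BJ)/ma-def2-SVP (with p functions on hydrogen) in a conductor-like polarizable continuum model of acetonitrile. Zero-point energy is the next term, and with it the step has an 18.7 kcal/mol barrier in electronic energy with zero-point energy above the separated molecules at ωB97M-V/def2-TZVP//B3LYP-D3(BJ)/ma-def2-SVP (with p functions on hydrogen) in a conductor-like polarizable continuum model of acetonitrile. Enthalpy comes next, with a 19.0 kcal/mol barrier in enthalpy above the separated molecules at ωB97M-V/def2-TZVP//B3LYP-D3(BJ)/ma-def2-SVP (with p functions on hydrogen) in a conductor-like polarizable continuum model of acetonitrile.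

The free energy of activation is the difference in Gibbs free energy between the transition state and the chosen starting point, the quantity that enters the rate constant of transition-state theory. For this step the computed value is a 29.8 kcal/mol barrier in free energy (harmonic, 1 atm) above the separated molecules at ωB97M-V/def2-TZVP//B3LYP-D3(BJ)/ma-def2-SVP (with p functions on hydrogen) in a conductor-like polarizable continuum model of acetonitrile. Going from electronic energy to free energy (harmonic, 1 atm) at B3LYP-D3(BJ)/ma-def2-SVP (with p functions on hydrogen) in a conductor-like polarizable continuum model of acetonitrile raises the barrier, counted from the separated molecules, by 11.4 kcal/mol. The treatment of the low modes is a further choice, and it gives a 31.5 kcal/mol barrier in free energy (low modes after Grimme, 1 atm) above the separated molecules at ωB97M-V/def2-TZVP//B3LYP-D3(BJ)/ma-def2-SVP (with p functions on hydrogen) in a conductor-like polarizable continuum model of acetonitrile. The standard state is another choice, which brings a 27.9 kcal/mol barrier in free energy (harmonic, 1 M) above the separated molecules at ωB97M-V/def2-TZVP//B3LYP-D3(BJ)/ma-def2-SVP (with p functions on hydrogen) in a conductor-like polarizable continuum model of acetonitrile. With both of these choices made, the step has a 29.6 kcal/mol barrier in free energy (low modes after Grimme, 1 M) above the separated molecules at ωB97M-V/def2-TZVP//B3LYP-D3(BJ)/ma-def2-SVP (with p functions on hydrogen) in a conductor-like polarizable continuum model of acetonitrile.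

What of the zero itself? The two partners also form a complex at the reactant end of the path, and this minimum is a starting point of its own. Counted from there, the step has a 20.9 kcal/mol barrier in electronic energy above the complex of the two partners at ωB97M-V/def2-TZVP//B3LYP-D3(BJ)/ma-def2-SVP (with p functions on hydrogen) in a conductor-like polarizable continuum model of acetonitrile. Counted from the complex of the two partners the barrier in electronic energy at B3LYP-D3(BJ)/ma-def2-SVP (with p functions on hydrogen) in a conductor-like polarizable continuum model of acetonitrile is 3.3 kcal/mol higher than counted from the separated molecules. One caution: in a basis of this size each partner borrows the other's basis functions once the two are close, which lowers the complex and the transition state by a few kcal/mol against the separated molecules (basis-set superposition). The same complex serves as the zero for a 23.8 kcal/mol barrier in free energy (harmonic, 1 atm) above the complex of the two partners at ωB97M-V/def2-TZVP//B3LYP-D3(BJ)/ma-def2-SVP (with p functions on hydrogen) in a conductor-like polarizable continuum model of acetonitrile. It also serves as the zero for a 22.1 kcal/mol barrier in free energy (low modes after Grimme, 1 atm) above the complex of the two partners at ωB97M-V/def2-TZVP//B3LYP-D3(BJ)/ma-def2-SVP (with p functions on hydrogen) in a conductor-like polarizable continuum model of acetonitrile.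

Where does the step lead? The path has a reaction energy of -12.1 kcal/mol in electronic energy between the minima at the two ends of the path at ωB97M-V/def2-TZVP//B3LYP-D3(BJ)/ma-def2-SVP (with p functions on hydrogen) in a conductor-like polarizable continuum model of acetonitrile. It also has a reaction energy of -12.3 kcal/mol in electronic energy between the minima at the two ends of the path at B3LYP-D3(BJ)/ma-def2-SVP (with p functions on hydrogen) in a conductor-like polarizable continuum model of acetonitrile.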